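`Brc1ccc([C@@H:7]([F:8])[CH2:5][SiH3:9])cc1`

Which bonds change when the fluorinated ethylsilane on the left comes apart, and into which two molecules? C7 bears F8, one hydrogen and a benzene ring with a bromine para to the side chain, and it is a stereocentre as drawn. Its neighbour C5 is a methylene carbon bearing the silyl group, whose silicon Si9 carries three hydrogens. The step as drawn is `Brc1ccc([C@@H:7]([F:8])[CH2:5][SiH3:9])cc1>>[F:8][SiH3:9].Brc1ccc([CH:7]=[CH2:5])cc1`. The step drawn here, read from left to right, is a four-centre beta-elimination of a 2-substituted ethylsilane. The four reacting atoms form an open chain in the reactant: F8 on C7, C7 on C5, C5 on Si9. F8 and Si9, the two ends of that chain, stand on neighbouring carbons. The left side is one neutral molecule and the right side is two. One product is fluorosilane, in which Si9 is bonded to F8 and to its three hydrogens. The other is para-bromostyrene, whose vinyl group consists of C7 and C5. Si9-F8 forms, the one new bond on the product side. Si9-C5 breaks, and C7-F8 breaks. F8 passes from C7 to Si9. C5-C7 rises to a double bond. The stereocentre at C7 is gone in the styrene, and C5 is the methylene end of its vinyl group. One set of geometries, optimised at B3LYP-D3(BJ)/def2-SVP, serves both levels; each reaction energy is taken between the separate, relaxed molecules of the two sides; electronic energies in the gas phase are used throughout. The reaction energy of this step is -16.3 kcal/mol at M06-2X/def2-TZVP, -14.1 kcal/mol at ωB97M-V/def2-TZVP; the shift is +2.2 kcal/mol. Among the 158 steps counted for this class, the median shift is +1.1 kcal/mol and eight of ten fall between +0.2 kcal/mol and +2.1 kcal/mol; this step is among those counted and lies over that span. For a further step of this class, its reaction energy at M06-2X/def2-TZVP plus 1.1 kcal/mol stands for the one at ωB97M-V/def2-TZVP, usually to within 1.0 kcal/mol, as far as that span reaches from the median; it is the shift's spread that the margin measures: how near either level comes to the true value is another matter. On this step: -16.3 kcal/mol plus 1.1 kcal/mol gives -15.2 kcal/mol, where ωB97M-V/def2-TZVP gives -14.1 kcal/mol; 1.1 kcal/mol apart, outside the margin.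

How often such an estimate holds was counted on some computed cases of the class; for further cases it may hold less often.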